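`CC(=O)OC[C:6]1=[CH:1][C@H:7](C)[O:4]1`

Bonds to make and break: O4-C7, O4-C6, C1-C7 and C6-C1, all in `CC(=O)OC[C:6]1=[CH:1][C@H:7](C)[O:4]1>>CC(=O)OC[C:6](/[CH:1]=[CH:7]/C)=[O:4]`.

The step drawn here, read from left to right, is a four-electron ring opening of a 2H-oxete.

The reactant is a four-membered ring of O4, C6, C1 and C7. O4 is the ring oxygen, joined by single bonds to C6 and to C7. C6 and C1 share the one double bond of the ring, and C7 is the saturated ring carbon. Outside the ring, C6 bears a methylene group, and that methylene carries the oxygen of an acetate ester. C1 bears one hydrogen and nothing else beyond the ring. C7 bears one hydrogen and a methyl group, and it is the one stereocentre of the molecule, drawn with a defined configuration. The ester group is a bystander as drawn: none of its bonds changes in this step. The hydrogens also stay where they are, with none passing from one atom to another.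

One bond breaks, O4-C7, and the ring is open. O4-C6 rises to a double bond, and C6 is now a ketone carbon that still bears the methylene and its acetate. C6-C1 drops to a single bond. C1-C7 rises to a double bond, drawn trans, with one hydrogen on each of its carbons and the methyl group on C7. The stereocentre at C7 is gone in the open-chain product `C/C=C/C(=O)COC(C)=O`.

Both barriers are electronic energies in the gas phase, counted from the reactant at its lowest located minimum, on geometries from B3LYP-D3(BJ)/def2-SVP. This step's barrier is 27.1 kcal/mol at M06-2X/def2-TZVP and 24.6 kcal/mol at ωB97M-V/def2-TZVP: it moves by -2.5 kcal/mol. That move has a median of -2.7 kcal/mol in its class (206 steps computed alike) and runs from -3.1 kcal/mol to -2.3 kcal/mol in eight of ten: this step lies inside that span. In eight of ten or more of these steps the class's median, added to the barrier at M06-2X/def2-TZVP, gave the barrier at ωB97M-V/def2-TZVP to within 0.4 kcal/mol: on a next step of the class computed alike allow for that much. Tried on this step: 24.4 kcal/mol expected, 24.6 kcal/mol found at ωB97M-V/def2-TZVP: off by 0.2 kcal/mol, inside the allowance.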